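Notes to self on this one. Bonds to make and break in `C[Si](C)(C)[C@@H:5]1[C:6](=O)[CH:8]=[C:4]1Br>>C[Si](C)(C)/[CH:5]=[C:4](/Br)[CH:8]=[C:6]=O`: C6-C5 breaks, and no pair of atoms gets a new bond. The ring on the left has four atoms. Going round it: C5, C6, C8, C4. C6 carries the carbonyl oxygen, C5 carries a hydrogen and the trimethylsilyl group, C4 carries the bromine, and C8 carries a hydrogen. On the right the ring is gone. Reading the drawing, C4-C5 rises to a double bond, C8-C4 drops to a single bond, and C6-C8 rises to a double bond, with C6 now the central carbon of the ketene unit.

The step drawn here, read from left to right, is an electrocyclic ring opening of a cyclobutenone to a vinylketene.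

By bond order is meant the Wiberg bond order in the IAO basis, by charge the IAO charge, at B3LYP-D3(BJ)/def2-SVP. Open points for me: how stretched is C6-C5 at the saddle point, how far has it gone, and where do the other three ring bonds stand there? Does charge move onto C5 or C6? How high is the climb, and where does the step end?

The reactant has C6-C5 at 1.57 Å at the reactant end of the path, and the saddle point has C6-C5 at 2.15 Å at the transition state. That stretched ring bond shows a C6-C5 bond order of 0.40; C6-C5 has made 59% of its change in bond order. The other three ring bonds show a C6-C8 bond order of 1.32, a C4-C5 bond order of 1.35 and a C8-C4 bond order of 1.39. This is a central transition state, and the path runs in one stage.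

Now the charges at the two ends of the breaking bond. The calculation places C5 with a charge of -0.44 e at the reactant end of the path, beside C5 with a charge of -0.51 e at the transition state. On the carbonyl side there is C6 with a charge of 0.39 e at the reactant end of the path, beside C6 with a charge of 0.41 e at the transition state.

Next, the height of the climb. Unless something else is named, an energy here is an electronic energy at PBE0-D3(BJ)/def2-TZVP on geometries from B3LYP-D3(BJ)/def2-SVP in the gas phase and a barrier is counted from the minimum at the reactant end of the path. The ring opening needs a barrier that comes to 20.9 kcal/mol above the minimum at the reactant end of the path, in electronic energy at PBE0-D3(BJ)/def2-TZVP//B3LYP-D3(BJ)/def2-SVP in the gas phase. What does a continuum medium do to that climb? The barrier, counted from the reactant at its lowest located minimum, rises by 1.4 kcal/mol on the way from the gas phase into the SMD (solvation model based on density) continuum model of acetonitrile, at B3LYP-D3(BJ)/def2-SVP, in electronic energy. Last open point, the end of the path: the vinylketene side comes with a reaction energy that comes to 1.9 kcal/mol between the minima at the two ends of the path, in electronic energy at PBE0-D3(BJ)/def2-TZVP//B3LYP-D3(BJ)/def2-SVP in the gas phase.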